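`COC(=O)[C:3](C)=[N+:8]=[N-:6].[CH:1]#[CH:4]`

Bonds to make: C3-C1 and N6-C4; bonds to break outright: none; bonds to change: C3-N8, C1-C4 and N8-N6 (the last in its computed order, not as drawn), all in `COC(=O)[C:3](C)=[N+:8]=[N-:6].[CH:1]#[CH:4]>>COC(=O)[C@:3]1(C)[N:8]=[N:6][CH:4]=[CH:1]1`.

The step drawn here, read from left to right, is a 1,3-dipolar cycloaddition of a diazo compound to an alkyne.

Notes to self, molecule by molecule. The diazo compound has C3 at its centre. C3 carries a methyl group and a methyl ester group, the ester attached through its carbonyl carbon, and C3 has no hydrogen. C3 is double-bonded to N8. N8 holds the formal plus charge and is double-bonded to the terminal atom N6, which holds the formal minus charge. The partner is acetylene: C1 and C4 joined by a triple bond, each with one hydrogen and no other substituent.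

The two ends of the diazo unit, C3 and N6, are the atoms that bond to the alkyne, with N8 staying between them. C3 takes C1, and N6 takes C4. C3-C1 forms as a new bond. N6-C4 forms as a new bond. C3-N8 drops to a single bond. C1-C4 drops to a double bond. N8-N6 is drawn as a double bond on both sides of the arrow. The methyl group and the ester group stay untouched as drawn.

At the saddle point the reacting atoms form a ring of five atoms, and the ester carbonyl group is s-trans to the C3-N8 double bond.

New in the product is a ring of five atoms, closed through the two new bonds, and the formal charges are gone. C3 now bears four different neighbours, namely the methyl group, the ester group, N8 and C1, and is drawn with one configuration.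

In this class two molecules meet at the saddle point; level, geometries and harmonic frequencies: B3LYP-D3(BJ)/def2-SVP, gas phase; both barriers count from the separated molecules.

Zero-point energy is what a molecule's vibrations keep at absolute zero; a barrier takes in its change from starting point to saddle point.

13.3 kcal/mol in electronic energy, 14.4 kcal/mol with zero-point energy: a correction of +1.1 kcal/mol.

In the 227 reactions counted for this class the median correction is +0.8 kcal/mol, four in five from +0.5 kcal/mol to +1.2 kcal/mol.

For a further reaction of the class: its electronic barrier plus 0.8 kcal/mol, margin 0.4 kcal/mol: enough in at least four of five counted reactions.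

13.3 kcal/mol plus 0.8 kcal/mol makes 14.1 kcal/mol; computed: 14.4 kcal/mol; the gap, 0.3 kcal/mol, lies inside the margin.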